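Look at the two bonds that change when `Nc1co[cH:1][n:9]1` turns into `Nc1c[o+][c-:1][nH:9]1`. C1-H1 breaks, and N9-H1 forms. C1 is the ring carbon that stands between the ring oxygen and N9, and it is bonded directly to N9. The hydrogen H1 therefore moves from one atom to its neighbour, and the reacting atoms C1, H1 and N9 form a ring of three atoms at the transition state. In the product as drawn, C1 carries a formal negative charge, the ring oxygen a formal positive one, and N9 holds the hydrogen. The amino group stays where it was. Which other reactions change the same bonds, and what can they tell you about this one before you look at its own result?

Here is the group you can lean on. The class is defined by the bonds that form and break (N9-H1 forms, and C1-H1 breaks), by one reactant molecule and by the data set of Grambow, Pattanaik and Green, computed anew at B3LYP-D3(BJ)/def2-SVP; nothing else is shared by rule. The numbers of the class are counted over 52 of the reactions of this class from the data set of Grambow, Pattanaik and Green that we have computed anew, drawn by lot, each with a path of our own that joins its two ends.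

Before you hear an energy, you need the convention: what follows is electronic energy at ωB97M-V/def2-TZVP on geometries from B3LYP-D3(BJ)/def2-SVP in the gas phase wherever nothing else is named, with each barrier counted from the minimum at the reactant end of the path. How high do these hydrogen shifts sit? Counted over that sample, you get a median barrier of the class of 69.9 kcal/mol in electronic energy above the minimum at the reactant end of the path. That median is your anchor; it is not this reaction's barrier. Toward the upper end of the spread stands a 90th-percentile barrier of the class of 83.9 kcal/mol. And where do the products end up? The count yields a median reaction energy of the class of 50.1 kcal/mol in electronic energy.

Now put the card to work on our molecule. What does it say, and how did it do? Held against the result, the class card's estimate of 69.8 kcal/mol for the barrier in electronic energy above the minimum at the reactant end of the path at ωB97M-V/def2-TZVP//B3LYP-D3(BJ)/def2-SVP in the gas phase, made without this reaction, came out 4.4 kcal/mol too low. How large a miss does such a card make among its own members? The test gives a mean absolute error of 6.9 kcal/mol for the card's own estimate of the barrier in electronic energy (the median of the other members), each member left out in turn.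

Next, the molecule itself. For the shift of H1 the calculation finds a barrier of 74.2 kcal/mol in electronic energy above the minimum at the reactant end of the path at ωB97M-V/def2-TZVP//B3LYP-D3(BJ)/def2-SVP in the gas phase. The product as drawn carries two formal charges, and you will ask where it lies. Its energy comes out as a reaction energy of 31.7 kcal/mol in electronic energy between the minima at the two ends of the path at ωB97M-V/def2-TZVP//B3LYP-D3(BJ)/def2-SVP in the gas phase.

That leaves the geometry of the three-atom ring. What lengths does the sample span? For the new bond, the range runs from a 10th-percentile N9-H1 length of 1.15 Å at the transition states of the class to a 90th-percentile N9-H1 length of 1.27 Å. For the bond that is given up, the sample has a 10th-percentile C1-H1 length of 1.35 Å. What did the card say for our case? On the nitrogen side, the class card's estimate of 1.18 Å for N9-H1 at the transition state, made without this reaction, came out 0.08 Å too short. On the carbon side, the class card's estimate of 1.39 Å for C1-H1 at the transition state, made without this reaction, came out 0.08 Å too long. The optimised saddle point itself has 1.26 Å for N9-H1 and 1.31 Å for C1-H1 at the transition state. How far along are the two bonds there? One convention is needed: bond orders are Wiberg bond orders in the IAO basis, at B3LYP-D3(BJ)/def2-SVP. By that measure, at the transition state, C1-H1 and N9-H1 are about equally far along. As for its place on the path, the saddle point is central.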